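`C=[C:3](/[CH:8]=[O+:1]\[CH2-:2])[CH2:6]C`

Bonds to make and break come before anything else. C2-C6 forms. C6-C3 breaks. That is the whole list of bonds made and unmade as drawn.

I start from `C=[C:3](/[CH:8]=[O+:1]\[CH2-:2])[CH2:6]C`. O1 carries the formal positive charge and sits between C8 and C2. C2 is a methylene end with the formal negative charge. C3 holds three carbon neighbours: a terminal methylene carbon by a double bond, C8, and C6. C6 is the methylene carbon of an ethyl group.

What has to happen is a migration. The ethyl group leaves C3 and arrives at C2, bonded through C6 on both sides. I commit to that reading and check it against the product, `C=[C:3]=[CH:8][O:1][CH2:2][CH2:6]C`. There O1 is neutral and holds C8 on one side and C2 on the other. C2 now continues into C6 and the methyl carbon, a propyl chain on oxygen. C3 has only two neighbours left, and both of its bonds are drawn double. C8-C3 rises to a double bond, and O1-C8 drops to a single bond. Both formal charges are gone. Good, the atoms all have a place.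

The whole change reads `C=[C:3](/[CH:8]=[O+:1]\[CH2-:2])[CH2:6]C>>C=[C:3]=[CH:8][O:1][CH2:2][CH2:6]C`. The saddle point and the minima on both sides were optimised at B3LYP-D3(BJ)/def2-SVP. Every other level takes over those structures and only evaluates the energy on them.

Now my questions. How high is the barrier for moving an ethyl group from C3 to C2? What does each of the other levels make of it? What is the reaction energy between the two minima?

I need a convention before any energy: energies are given in electronic energy at B3LYP-D3(BJ)/def2-SVP in the gas phase, unless something else is named, and a barrier is counted from the minimum at the reactant end of the path.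

The barriers come next. As the calculation has it, keeping the structures of the saddle point and of the minima on both sides as B3LYP-D3(BJ)/def2-SVP gave them, the barrier in electronic energy above the minimum at the reactant end of the path in the gas phase is 43.7 kcal/mol at B3LYP-D3(BJ)/def2-SVP, 44.3 kcal/mol at B3LYP/def2-SVP, 38.9 kcal/mol at M06-2X/def2-TZVP and 36.6 kcal/mol at ωB97M-V/def2-TZVP.

Now the reaction energies, in the same order of levels. The geometry's own level gives a reaction energy of -29.8 kcal/mol in electronic energy between the minima at the two ends of the path at B3LYP-D3(BJ)/def2-SVP in the gas phase. The next level yields a reaction energy of -31.2 kcal/mol in electronic energy between the minima at the two ends of the path at B3LYP/def2-SVP//B3LYP-D3(BJ)/def2-SVP in the gas phase. Then comes a reaction energy of -38.5 kcal/mol in electronic energy between the minima at the two ends of the path at M06-2X/def2-TZVP//B3LYP-D3(BJ)/def2-SVP in the gas phase. The fourth entry is a reaction energy of -40.9 kcal/mol in electronic energy between the minima at the two ends of the path at ωB97M-V/def2-TZVP//B3LYP-D3(BJ)/def2-SVP in the gas phase.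

What remains is each shift of the barrier against the geometry's own level. I take them one by one. Going from B3LYP-D3(BJ)/def2-SVP to B3LYP/def2-SVP//B3LYP-D3(BJ)/def2-SVP, in electronic energy in the gas phase, moves the barrier, counted from the minimum at the reactant end of the path, by 0.7 kcal/mol, which counts as about the same. Going from B3LYP-D3(BJ)/def2-SVP to M06-2X/def2-TZVP//B3LYP-D3(BJ)/def2-SVP, in electronic energy in the gas phase, lowers the barrier, counted from the minimum at the reactant end of the path, by 4.8 kcal/mol. Going from B3LYP-D3(BJ)/def2-SVP to ωB97M-V/def2-TZVP//B3LYP-D3(BJ)/def2-SVP, in electronic energy in the gas phase, lowers the barrier, counted from the minimum at the reactant end of the path, by 7.1 kcal/mol.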